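`COC(=O)[C:9]1=[C:5](C2CCC2)[N:3](C)[C:7](=[O:1])[C:4]1=[O:8]`

Start with the ring as drawn. It has five atoms. N3 carries a methyl group, C5 next to it carries a cyclobutyl group, and C9 carries the methyl ester group. C4 and C7 are two neighbouring ring carbonyl carbons, with O8 on C4 and O1 on C7, and C7 sits between N3 and C4. The reaction as drawn is `COC(=O)[C:9]1=[C:5](C2CCC2)[N:3](C)[C:7](=[O:1])[C:4]1=[O:8]>>COC(=O)[C:9](/[C:5](C1CCC1)=[N:3]/C)=[C:4]=[O:8].[C-:7]#[O+:1]`. The step drawn here, read from left to right, is a loss of carbon monoxide from a pyrrole-2,3-dione to an imidoylketene. Two bonds break, N3-C7 and C7-C4, and C7 leaves with O1. In the drawing, N3-C5 rises to a double bond, C9-C5 drops to a single bond, C4-C9 rises to a double bond and C7-O1 rises to a triple bond.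

The forecaster reasoned that the link between the two carbonyl carbons would be the weak one. It reasoned that N3-C7 would hold on longer as an amide bond. The forecaster concluded that C7-C4 would go before N3-C7. It pictured one transition state with the second break trailing the first by a long stretch of the path, a profile in two stages. That transition state should come late, once C7-C4 had mostly cleaved. The forecaster judged that the climb should pay for losing the bond between the carbonyl carbons and part of the amide bonding before any gain from the ketene joining up with the ester group.

The path itself comes next. Throughout, energies are given in electronic energy at B3LYP-D3(BJ)/def2-SVP in the gas phase, unless something else is named, and a barrier is counted from the minimum at the reactant end of the path. Charges are IAO charges and bond orders are Wiberg bond orders in the IAO basis. On the climb, N3-C7 and C7-C4 are the bonds to watch, and 51% into the stretch of the path in which the bonds change, the electronic energy at B3LYP-D3(BJ)/def2-SVP in the gas phase stands at 46.8 kcal/mol above the minimum at the reactant end of the path; N3-C7 is 2.00 Å long (bond order 0.39), C7-C4 is 2.19 Å long (0.32).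

Where does the transition state lie? The transition state comes at 59% of the stretch of the path in which the bonds change. On the bonding at that saddle point, the blind forecast that the transition state would be late holds: the two breaking bonds have made 74% of their change in bond order at the transition state, on average: by that measure (under 40% early, over 60% late) it is late; where it lies on the way, in per cent of the stretch, is another measure.

How high is the saddle point? The calculation gives a 44.7 kcal/mol barrier in electronic energy above the minimum at the reactant end of the path at ωB97M-V/def2-TZVP//B3LYP-D3(BJ)/def2-SVP in the gas phase. The path's own profile has a 47.2 kcal/mol barrier in electronic energy above the minimum at the reactant end of the path at B3LYP-D3(BJ)/def2-SVP in the gas phase. The blind forecast of 32.0 kcal/mol for the barrier in electronic energy above the minimum at the reactant end of the path at B3LYP-D3(BJ)/def2-SVP in the gas phase lies 15.2 kcal/mol under the calculated value.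

What of the sequence of the two breaking bonds? N3-C7 reaches half of its change at 38% of the stretch of the path in which the bonds change, and C7-C4 reaches half of its change at 42% of that stretch. The two breaks thus come closer together along the path than the forecaster pictured. The blind forecast that C7-C4 would change before N3-C7 along the path stays open: the calculation does not settle it.

The overall shape of the profile comes next. The forecast that the path would run in two stages holds: the path runs in two stages through a single transition state, with no minimum between them.

On the descent, look again at N3-C7 and C7-C4: 98% into the stretch of the path in which the bonds change, the electronic energy at B3LYP-D3(BJ)/def2-SVP in the gas phase stands at 43.0 kcal/mol above the minimum at the reactant end of the path; N3-C7 is 2.47 Å long (bond order 0.12), C7-C4 is 2.77 Å long (0.03). At 98% of that stretch the path is not yet at its end: the energy there lies 6.2 kcal/mol above the minimum at the product end of the path. The step carries a reaction energy in electronic energy between the minima at the two ends of the path at B3LYP-D3(BJ)/def2-SVP in the gas phase that comes to 36.8 kcal/mol. On the same geometries the more reliable ωB97M-V/def2-TZVP gives this step a reaction energy of +28.1 kcal/mol.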